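The bonds at stake can be read from the hydrogen member as drawn, `[CH2:8]=[CH:7][CH:6]=[CH2:5].COc1ccccc1[CH:3]=[O:9]>>COc1ccccc1[C@H:3]1[CH2:8][CH:7]=[CH:6][CH2:5][O:9]1`: C8-C3 forms, C5-O9 forms, and C3-O9 drops to a single bond. Along the four-carbon chain, C8-C7 drops to a single bond, C6-C5 drops to a single bond, and C7-C6 rises to a double bond. The atoms C3, C8, C7, C6, C5 and O9 make up the six-membered ring of the product, `COc1ccccc1[C@H]1CC=CCO1`. In all four members the reacting atoms form a ring of six atoms at the transition state.

The aldehyde is the same throughout: `COc1ccccc1[CH:3]=[O:9]`, with a methoxy group on the ring carbon next to the one that bears C3. What varies is the group on C8, a reacting atom of the diene, the one that bonds to C3. The hydrogen member has no halogen there. The other three each have one: `[CH2:5]=[CH:6]/[CH:7]=[CH:8]/Cl` in the chloro member, `[CH2:5]=[CH:6]/[CH:7]=[CH:8]/Br` in the bromo member and `[CH2:5]=[CH:6]/[CH:7]=[CH:8]/F` in the fluoro member. In the hydrogen member, C8 and C5 are both methylene ends; in the other three, only C5 is.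

Two things are open for anyone planning this ring closure. How high is the barrier in each member? And do C8-C3 and C5-O9 form evenly in each member?

Energies are given in electronic energy at ωB97M-V/def2-TZVP//B3LYP-D3(BJ)/def2-SVP in the gas phase and a barrier is counted from the separated molecules, unless something else is named. Each member's transition state is the exo one; the endo paths are not compared here. Setting the first two members side by side, the barrier in electronic energy above the separated molecules at ωB97M-V/def2-TZVP//B3LYP-D3(BJ)/def2-SVP in the gas phase for the hydrogen member, 26.7 kcal/mol, is lower than that for the chloro member, 27.9 kcal/mol. Turning to the bromo and fluoro members, the barrier in electronic energy above the separated molecules at ωB97M-V/def2-TZVP//B3LYP-D3(BJ)/def2-SVP in the gas phase for the fluoro member, 28.6 kcal/mol, is higher than that for the bromo member, 27.4 kcal/mol. Across all four, the calculation finds a range of 1.9 kcal/mol between the lowest and the highest value of the barrier in electronic energy above the separated molecules at ωB97M-V/def2-TZVP//B3LYP-D3(BJ)/def2-SVP in the gas phase in the series.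

Does the reaction energy go along with the barrier here? The whole step comes to a reaction energy of -24.9 kcal/mol in electronic energy between the separate, relaxed molecules of the two sides at ωB97M-V/def2-TZVP//B3LYP-D3(BJ)/def2-SVP in the gas phase for the hydrogen member. Next comes a reaction energy of -24.3 kcal/mol in electronic energy between the separate, relaxed molecules of the two sides at ωB97M-V/def2-TZVP//B3LYP-D3(BJ)/def2-SVP in the gas phase for the chloro member. The calculation then has a reaction energy of -25.4 kcal/mol in electronic energy between the separate, relaxed molecules of the two sides at ωB97M-V/def2-TZVP//B3LYP-D3(BJ)/def2-SVP in the gas phase for the bromo member. The last of the four is a reaction energy of -24.1 kcal/mol in electronic energy between the separate, relaxed molecules of the two sides at ωB97M-V/def2-TZVP//B3LYP-D3(BJ)/def2-SVP in the gas phase for the fluoro member.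

Now the two new bonds. The bond orders are of Wiberg's kind, in the IAO basis, at B3LYP-D3(BJ)/def2-SVP. Where on the path does the saddle point stand? The transition state is central in all four members. How evenly do the two bonds change? In rising order of the synchronicity at the transition state: the bromo member, 0.83, and the chloro member, 0.85, about the same; the fluoro member, 0.95, and the hydrogen member, 0.99, about the same. Bond by bond, at the transition state of the hydrogen member, C5-O9 and C8-C3 are about equally far along, and at the transition state of the fluoro member, C5-O9 and C8-C3 are about equally far along. In the chloro member, C8-C3 has covered 37% of the way to its product bond order at the transition state of the chloro member, and C5-O9 has covered 50% of the way to its product bond order. The bromo member has its own figures: C8-C3 has covered 36% of the way to its product bond order at the transition state of the bromo member, and C5-O9 has covered 51% of the way to its product bond order.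

The last quantity is the distance at the oxygen end of the new ring. The optimised structures show C5-O9 at 1.93 Å at the transition state of the hydrogen member and C5-O9 at 1.90 Å at the transition state of the fluoro member. Beside them stand C5-O9 at 1.84 Å at the transition state of the chloro member and C5-O9 at 1.84 Å at the transition state of the bromo member.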